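`Fc1ccc([N:6]=[N+:8]=[N-:2])cc1.CCO[C:4]#[CH:7]`

Note to self on this one. N6 of the azide carries a phenyl ring with a fluorine para to it, C4 of the alkyne carries an ethoxy group through its oxygen, and C7 at the other alkyne end carries a hydrogen. The reaction as drawn: `Fc1ccc([N:6]=[N+:8]=[N-:2])cc1.CCO[C:4]#[CH:7]>>CCO[c:4]1[n:6](-c2ccc(F)cc2)[n:8][n:2][cH:7]1`. The step drawn here, read from left to right, is a 1,3-dipolar cycloaddition of an azide to an alkyne.

The azide is a chain of three nitrogens, N6, N8 and N2, with two double bonds drawn along it, N6-N8 and N8-N2. The formal plus charge stands on N8 and the formal minus charge on N2. The alkyne has its two carbons, C4 and C7, joined by a triple bond. Two new bonds form: N6-C4 links one end of the nitrogen chain to the oxygen-bearing carbon, and N2-C7 links the opposite end to the carbon with the hydrogen. The product is a five-membered ring with three nitrogens side by side and two carbons, running C4, N6, N8, N2, C7 and back to C4. The drawing of the product carries no formal charges. In that ring, N6-N8, N8-N2 and C4-C7 are all ring bonds of the product's drawing, and the aryl group and the ethoxy group stand on neighbouring ring atoms.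

The barriers told here are electronic energies, all at B3LYP-D3(BJ)/def2-SVP; a barrier is counted from the separated molecules; nothing was optimised in a solvent model: the gas-phase geometries are kept, and the energy in such a model is computed on them as they are. From a conductor-like polarizable continuum model of acetonitrile to the SMD (solvation model based on density) continuum model of acetonitrile this step's barrier goes from 14.8 kcal/mol to 13.5 kcal/mol: a change of -1.3 kcal/mol. Taking the 465 counted steps of the class together, the median shift of the barrier is -1.1 kcal/mol; eight of ten lie between -1.3 kcal/mol and -0.8 kcal/mol; this step belongs to those counted and lies at the lower edge of that span. Turning to a further step of this class, to get the barrier in the SMD model of acetonitrile, take 1.1 kcal/mol off the one in the conductor-like model of acetonitrile; the margin on that is 0.3 kcal/mol (so far does the span reach from its median); the margin speaks of the shift alone and leaves open whether either model is right. This step's barrier by the rule is 14.8 kcal/mol less 1.1 kcal/mol, which is 13.7 kcal/mol, while the SMD model of acetonitrile gives 13.5 kcal/mol, and that leaves 0.2 kcal/mol, inside the margin; without the 1.1 kcal/mol of the rule the gap is 1.3 kcal/mol.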